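A: The forecaster could see the structures, the bonds that change, the level, the medium and the question. It could see no number from the calculation. The step as drawn is `C[C:5]1=[C:7](c2ccccc2Cl)[CH2:8]S[CH2:4]1>>C[c:5]1[c:7](-c2ccccc2Cl)[cH:8]s[cH:4]1.[H][H]`.

B: What can anyone read off that drawing?

A: The ring holds five atoms: C4, C5, C7, C8 and the sulfur. C5 bears a methyl group, and C7 bears an ortho-chlorophenyl group. C4 and C8 flank the sulfur. H4 leaves from C4 and H8 leaves from C8. H8-H4 forms, while H8-C8 and C4-H4 break. C8-C7 and C5-C4 gain double-bond character, while C7-C5 loses some.

B: Give the step its name.

A: As drawn, from left to right, this step is a loss of dihydrogen from a five-membered ring (a 1,4-elimination across the ring).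

B: How did the forecaster reason from there?

A: The forecaster reasoned that both carbon-hydrogen bonds would break as the new bond forms. The forecaster judged the methyl and chlorophenyl groups to be spectators.

B: What about the height of the barrier?

A: The forecaster reasoned that forming an aromatic ring would drive the step. It expected a cost all the same: two strong carbon-hydrogen bonds should be largely broken before the new bond and the ring pay back. The forecaster thought the sulfur lone pair would make this ring somewhat more willing than an all-carbon one.

B: And the geometry at the top?

A: The forecaster expected both carbon-hydrogen bonds to be clearly stretched, and it expected the new hydrogen-hydrogen bond to be fairly short already. The forecaster reasoned that the step would be close to thermoneutral, and it concluded that the transition state should be central.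

B: Now the calculation. Does a continuum medium move the barrier?

A: From here on, energies are given in electronic energy at ωB97M-V/def2-TZVP//B3LYP-D3(BJ)/def2-SVP in the gas phase and a barrier is counted from the minimum at the reactant end of the path, unless something else is named. At B3LYP-D3(BJ)/def2-SVP, in electronic energy, the SMD (solvation model based on density) continuum model of acetonitrile in place of the gas phase moves the barrier, counted from the reactant at its lowest located minimum, by 0.5 kcal/mol: the two values count as about the same. For the second solvent, at B3LYP-D3(BJ)/def2-SVP, in electronic energy, the SMD (solvation model based on density) continuum model of toluene in place of the gas phase moves the barrier, counted from the reactant at its lowest located minimum, by 0.5 kcal/mol: the two values count as about the same.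

B: And the barrier across the functionals?

A: The barrier in electronic energy above the minimum at the reactant end of the path in the gas phase, always with the saddle point and the minima on both sides as optimised at B3LYP-D3(BJ)/def2-SVP, comes to 60.6 kcal/mol at B3LYP-D3(BJ)/def2-SVP, 66.6 kcal/mol at M06-2X/6-311+G(d,p), 65.0 kcal/mol at M06-2X/def2-TZVP, 67.7 kcal/mol at ωB97X-D/6-311+G(d,p) and 64.4 kcal/mol at ωB97M-V/def2-TZVP. The blind forecast of 46.0 kcal/mol for the barrier in electronic energy above the minimum at the reactant end of the path at ωB97M-V/def2-TZVP//B3LYP-D3(BJ)/def2-SVP in the gas phase lies 18.4 kcal/mol under the calculated value.

B: Go to the geometry. What is the new bond like?

A: Dihydrogen has H8-H4 measuring 0.76 Å at the product end of the path, and the calculation has H8-H4 measuring 1.02 Å at the transition state. The forecast of 1.02 Å for H8-H4 is exactly the calculated value and counts as a hit.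

B: And the bond on C4?

A: Its two values in the calculation are C4-H4 measuring 1.10 Å at the reactant end of the path and C4-H4 measuring 1.56 Å at the transition state. The forecast of 1.45 Å for C4-H4 is 0.11 Å shorter than the calculated value.

B: What about the other side of the sulfur?

A: There the optimised structures have H8-C8 measuring 1.10 Å at the reactant end of the path and H8-C8 measuring 1.53 Å at the transition state. H8-C8 at the transition state, 1.53 Å, and C4-H4, 1.56 Å, are about the same.

B: What motion carries the atoms across?

A: The calculation finds a single imaginary frequency of 1483i cm-1. H8-H4 makes up 47% of the stretching of the three forming and breaking bonds in the imaginary mode. Of the remainder, H8-C8 makes up 26% of the stretching of the three forming and breaking bonds in the imaginary mode, and C4-H4 makes up 27% of the stretching of the three forming and breaking bonds in the imaginary mode.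

B: Turn to the electronic structure.

A: Charges are IAO charges and bond orders are Wiberg bond orders in the IAO basis, at B3LYP-D3(BJ)/def2-SVP. The new bond has an H8-H4 bond order of 0.45 at the transition state. The bond order of H8-C8 at the transition state, 0.45, and that of C4-H4, 0.44, are about the same. Around the ring, the calculation has a C8-C7 bond order of 1.24 at the transition state, a C5-C4 bond order of 1.26 and a C7-C5 bond order of 1.52.

B: What happens to the charges on the two departing hydrogens?

A: The first of them carries a charge of 0.15 e on H8 at the reactant end of the path and a charge of 0.01 e on H8 at the transition state. Its partner carries a charge of 0.14 e on H4 at the reactant end of the path and a charge of 0.01 e on H4 at the transition state.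

B: Do the two carbon-hydrogen bonds move as a pair?

A: Along the path C4-H4 and H8-C8 change together, and C4-H4 and H8-C8 are about equally far along at the transition state. For the path as a whole, along the path the bonds change in one stage. The calculation also gives a synchronicity of 0.95 at the transition state.

B: Where, then, does the transition state stand between the two ends?

A: H8-H4 stands at 45% of its change in bond order at the transition state. On the carbon side, H8-C8 stands at 52% of its change in bond order, and C4-H4 stands at 54% of its change in bond order. The three forming and breaking bonds have made 50% of their change in bond order on average. The blind forecast that the transition state would be central holds: the transition state is central.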